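How high is the barrier for `CS(=O)(=O)n1[cH:8][cH:5][cH:6][cH:2]1.CCC[CH:4]=[O:3]>>CCC[C@@H:4]1[C@H:8]2N(S(C)(=O)=O)[C@H:2]([CH:6]=[CH:5]2)[O:3]1`, and what does the transition state look like?

The forecaster thought that the five-membered ring would serve as the four-carbon diene and the carbonyl group as the two-atom partner. As drawn, from left to right, this step is a hetero-Diels-Alder reaction of a diene with a heterodienophile. Partner A is `CS(=O)(=O)n1[cH:8][cH:5][cH:6][cH:2]1`, which bears C2, C5, C6 and C8, and partner B is `CCC[CH:4]=[O:3]`, which bears O3 and C4.

Let us read the structures slowly. The methylsulfonyl group stands on the ring nitrogen, and C8 and C2 are the two ring carbons bonded to that nitrogen. Two bonds form, C8-C4 and C2-O3. C4-O3, C8-C5 and C6-C2 drop to single bonds and C5-C6 rises to a double bond. The product is `CCC[C@H:4]1[O:3][C@H:2]2[CH:6]=[CH:5][C@@H:8]1N2S(C)(=O)=O`, with the nitrogen as a bridge between C8 and C2.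

Now follow the forecaster's reasoning. The forecaster reasoned that the sulfonyl group would pull the nitrogen lone pair out of the ring and weaken the ring's stabilisation. It argued that losing what remained would still cost a good deal at the transition state. It judged that an unactivated aldehyde would push the barrier upward as well. The forecaster reasoned that the polarised carbonyl group would make the two new bonds unequal. It expected C8-C4 to be the shorter of the two, because the ring carbon would attack the electrophilic carbonyl carbon. It expected C2-O3 to be considerably longer. It reasoned that the step would be at best modestly exothermic, and it concluded that the transition state should be central.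

Now to the calculation. The path has a single stage. The saddle point is endo, and the reacting atoms form a ring of six atoms.

Take the carbon-carbon bond, where the optimised structure has C8-C4 at 1.76 Å at the transition state. The forecast of 2.05 Å for C8-C4 proved 0.29 Å too long. Now the carbon-oxygen bond, with C2-O3 at 2.02 Å. The forecast of 2.38 Å for C2-O3 proved 0.36 Å too long. Along the path these bonds then settle at C8-C4 at 1.58 Å at the product end of the path and C2-O3 at 1.46 Å.

To see how far each bond has come, note that by bond order is meant the Wiberg bond order in the IAO basis, by charge the IAO charge. The bond order of C8-C4 at the transition state, 0.70, is larger than that of C2-O3, 0.39. Inside the ring the saddle point has a C5-C6 bond order of 1.68 at the transition state, a C8-C5 bond order of 1.12 and a C6-C2 bond order of 1.20. The carbonyl bond stands at a C4-O3 bond order of 1.24. C8-C4 has made 75% of its change in bond order, and C2-O3 has made 44% of its change in bond order. On average the two forming bonds stand at 59% of their change in bond order. C8-C4 is further along than C2-O3 at the transition state. For the saddle point as a whole, the blind forecast that the transition state would be central holds: the saddle point is central.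

You may also ask what passes between the partners. Begin with the frontier orbitals, which place the HOMO of partner A at -6.4 eV at B3LYP-D3(BJ)/def2-SVP and the LUMO of partner B at -0.7 eV at B3LYP-D3(BJ)/def2-SVP. The other pair consists of the HOMO of partner B at -6.9 eV at B3LYP-D3(BJ)/def2-SVP and the LUMO of partner A at -0.2 eV at B3LYP-D3(BJ)/def2-SVP. The gap from the HOMO of partner B to the LUMO of partner A at B3LYP-D3(BJ)/def2-SVP, 6.7 eV, is larger than the gap from the HOMO of partner A to the LUMO of partner B at B3LYP-D3(BJ)/def2-SVP, 5.7 eV. Partner A has given up 0.34 e of charge at the transition state, and partner B has taken up 0.34 e of charge at the transition state. Atom by atom, C4 carries 0.28 e on C4 at the reactant end of the path and 0.12 e on C4 at the transition state. O3 carries -0.39 e on O3 at the reactant end of the path and -0.54 e on O3 at the transition state. C2 carries -0.10 e on C2 at the reactant end of the path and 0.09 e on C2 at the transition state.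

That leaves your first question, the cost. What follows is electronic energy at B3LYP-D3(BJ)/def2-SVP in the gas phase, with each barrier counted from the separated molecules, wherever nothing else is named. Each partner pays for its new shape: the electronic distortion energy of partner B at B3LYP-D3(BJ)/def2-SVP in the gas phase, 30.0 kcal/mol, is smaller than that of partner A, 38.8 kcal/mol. Against that payment stands an electronic interaction energy of -42.7 kcal/mol between the two distorted partners at the transition state at B3LYP-D3(BJ)/def2-SVP in the gas phase. The step as a whole comes with a 10.8 kcal/mol reaction energy at B3LYP-D3(BJ)/def2-SVP in the gas phase, in electronic energy, between the separate, relaxed molecules of the two sides.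

Three further methods speak to the height of the saddle point. One gives a 24.0 kcal/mol barrier at B3LYP-D3(BJ)/6-31G(d)//B3LYP-D3(BJ)/def2-SVP in the gas phase, in electronic energy, above the separated molecules. Another gives a 25.7 kcal/mol barrier at PBE0-D3(BJ)/def2-TZVP//B3LYP-D3(BJ)/def2-SVP in the gas phase, in electronic energy, above the separated molecules. A third gives a 30.6 kcal/mol barrier at M06-2X/def2-TZVP//B3LYP-D3(BJ)/def2-SVP in the gas phase, in electronic energy, above the separated molecules. The reference figure is a 26.2 kcal/mol barrier at B3LYP-D3(BJ)/def2-SVP in the gas phase, in electronic energy, above the separated molecules. The blind forecast of 27.0 kcal/mol for the barrier in electronic energy above the separated molecules at B3LYP-D3(BJ)/def2-SVP in the gas phase proved 0.8 kcal/mol too high, which counts as a hit.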